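At the transition state, which has come further: the new bond at the alkene carbon bearing the pyridine ring, or the new bond at the alkene carbon bearing the carbonyl group?

The reaction as drawn is `c1c(cccn1)/[CH:1]=[CH:7]/C(c1cccnc1)=O.[cH:2]1[cH:3]o[cH:5][cH:4]1>>[C@H:3]12[C@@H:7]([C@@H:1](c3cnccc3)[C@@H:5]([CH:4]=[CH:2]2)O1)C(=O)c1cccnc1`.

The drawing shows a Diels-Alder reaction.

Take the drawing first. In the substrate, C7 and C1 are the alkene carbons; C7 carries the carbonyl group, and C1 carries a pyridine ring. A second pyridine ring sits on the carbonyl carbon. In the furan, C5 and C3 are the carbons bonded to oxygen, with C4 and C2 between them. C1-C5 forms and C7-C3 forms. In the product, the oxygen bridges C5 and C3. Between the two drawings, C7-C1 turns into a single bond, C4-C2 turns into a double bond, and C5-C4 and C2-C3 drop to single bonds.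

That leaves a few questions for the bench chemist. How far apart are the reacting carbons at the transition state? Do the bonds of the alkene and the furan ring shift evenly? And which partner gives electrons to the other?

What does the step cost, and where does it come out?

The source of the energies and geometries is OrbMol v2, which is a neural network potential. The potential approximates ωB97M-V/def2-TZVPD. Geometries and energies both include a correction from a small network trained on similar steps at the potential's target DFT level.

In the optimised structure, C7-C3 at the saddle point, 2.21 Å, is longer than C1-C5, 2.01 Å. For comparison, the computation gives C1-C5 of length 1.57 Å at the path's product end and C7-C3 measuring 1.57 Å at the product end of the path.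

Before the bond orders, a note: GFN2-xTB provided the Wiberg bond orders and the charges. The two new bonds show C1-C5 with a bond order of 0.42 in the transition structure and C7-C3 with a bond order of 0.31. The old alkene bond appears as C7-C1 with a bond order of 1.37. Around the furan ring, the structure has C5-C4 with a bond order of 1.27, C4-C2 with a bond order of 1.57 and C2-C3 with a bond order of 1.31.

On the question of electrons, the furan has given up electron density at the transition state, and the substrate has taken up electron density at the saddle point.

For the energies, the scale is gas-phase electronic energy, from the partners' complex.

The cost of the step is a barrier of 24.7 kcal/mol. The barrier is counted from a single arrangement and conformer of the partners, and a lower one may exist.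

Its balance is an energy of reaction of -4.0 kcal/mol from one end of the path to the other. The carbonyl group on the alkene lies away from the diene (exo), and the other approach is not told here.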